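On seeing `[CH2:1]=[C:4]([NH2:2])/[C:7](N)=C\C` set beside `C/C=[C:7](/N)[CH2:1][C-:4]=[NH2+:2]`, the forecaster thought of a shift of a carbon substituent across a double bond. The structures as drawn say this much: C7 is bonded to C4 in the reactant and to C1 in the product. C7-C1 forms and C7-C4 breaks. C1 starts as the terminal methylene end of the double bond and finishes as a saturated methylene carbon between C7 and C4. C4 keeps its amino nitrogen N2 and is drawn at the end with a formal negative charge, next to a formal positive charge on N2.

What did the forecaster make of that product? The forecaster pictured C4 as a divalent carbon supported by the lone pair of N2. It reasoned that turning an alkene into such a species should cost a great deal of energy, and that the amino group would repay only part of it. The forecaster argued that the forward barrier should lie above that cost, since the return to the alkene was thought to need only a small extra climb. The forecaster assumed that the amino groups would take something off the barrier.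

And the geometry? The forecaster pictured C7 bridging the C4-C1 axis on its way across. It reasoned that so costly a step should have a late transition state, with the new bond expected to be far along and the old bond expected to be more broken than intact. The forecaster thought that the vinyl character of C7 would let it bridge both carbons, so that the partial bonds should not become extremely long.

What has to be known first is whether there is a saddle point of this bridged kind at all. The optimised structure has C7, C4 and C1 in a three-membered ring, with C4-N2 outside it, and it shows a single imaginary frequency of 564i cm-1. How long is the forming bond there? The calculation finds a C7-C1 distance of 1.77 Å at the transition state, against a C7-C1 distance of 1.52 Å at the product end of the path. On that distance, the blind forecast of 1.78 Å for C7-C1 at the transition state came out 0.01 Å too long, which counts as a hit. The next thing to ask is how far C7 has left C4. The breaking bond starts from a C7-C4 distance of 1.49 Å at the reactant end of the path and shows a C7-C4 distance of 1.67 Å at the transition state. The forecast of 2.02 Å for C7-C4 came out 0.35 Å too long.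

Lengths alone do not say how much bonding is left, and that calls for bond orders. A word on definitions: bond orders are Wiberg bond orders in the IAO basis and charges are IAO charges, at B3LYP-D3(BJ)/def2-SVP. The saddle point carries a C7-C1 bond order of 0.57 at the transition state and a C7-C4 bond order of 0.67. The two bonds that only change their order have a C4-N2 bond order of 1.22 and a C4-C1 bond order of 1.33. Does charge move onto the carbon that C7 leaves? The computed charges are 0.11 e on C4 at the reactant end of the path and -0.12 e on C4 at the transition state.

How far along is each bond on its own scale? C7-C1 stands at 58% of its change in bond order, and C7-C4 stands at 33% of its change in bond order. As to sequence, along the path C7-C1 changes before C7-C4, and the path runs in one stage. Which motion carries the system over the top? C7-C1 makes up 64% of the stretching of the two forming and breaking bonds in the imaginary mode. What remains is the place of the saddle point along the whole change: the two forming and breaking bonds have made 46% of their change in bond order on average at the transition state. On this question the blind forecast that the transition state would be late does not hold: the transition state is central.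

Only now does the height matter, and an energy needs its convention: barriers are counted from the minimum at the reactant end of the path; unless something else is named they are given in electronic energy, in the gas phase, at ωB97M-V/def2-TZVP//B3LYP-D3(BJ)/def2-SVP. What separates the two ends of the path? The computed answer is a reaction energy in electronic energy between the minima at the two ends of the path at ωB97M-V/def2-TZVP//B3LYP-D3(BJ)/def2-SVP in the gas phase that comes to 32.6 kcal/mol. How high is the top above the starting minimum? For the shift of C7 the calculation gives a barrier of 68.5 kcal/mol in electronic energy above the minimum at the reactant end of the path at ωB97M-V/def2-TZVP//B3LYP-D3(BJ)/def2-SVP in the gas phase. Against this figure, the blind forecast of 72.0 kcal/mol for the barrier in electronic energy above the minimum at the reactant end of the path at ωB97M-V/def2-TZVP//B3LYP-D3(BJ)/def2-SVP in the gas phase came out 3.5 kcal/mol too high. At this level, the return from the product to the alkene needs a larger climb than the small one that the forecaster expected.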